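Exam question: follow the step `O=[C:2]=[C:8](F)F.CC(=O)N(C)C[C:9]#[CH:7]>>CC(=O)N(C)C[C:9]1=[CH:7][C:2](=O)[C:8]1(F)F` from the reactant end to the product end, bond by bond.

In the ketene `O=[C:2]=[C:8](F)F`, C2 is the central carbon: it carries the oxygen through a double bond and is also doubly bonded to C8. C8 carries the two fluorine atoms. In the alkyne `CC(=O)N(C)C[C:9]#[CH:7]`, C7 is the terminal carbon and carries the one hydrogen. C9 is the inner alkyne carbon and carries a methylene group. That methylene group is bonded to the amide nitrogen, which also bears a methyl group and an acetyl group.

The drawn product `CC(=O)N(C)C[C:9]1=[CH:7][C:2](=O)[C:8]1(F)F` holds a four-membered ring. Its ring atoms are C2, C7, C9 and C8. Two bonds form, C8-C9 and C2-C7. C8-C2 drops to a single bond, and C2 keeps its oxygen. C7-C9 is a triple bond as drawn on the left and the double bond of the ring on the right. The two fluorine atoms stay on C8, and the hydrogen stays on C7.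

As drawn, from left to right, this step is a [2+2] cycloaddition of a ketene with an alkyne to a cyclobutenone.

The structures leave open where on the path the transition state lies and in what sequence the two new bonds change. By bond order is meant the Wiberg bond order in the IAO basis. Unless something else is named, an energy here is an electronic energy at B3LYP-D3(BJ)/def2-SVP in the gas phase and a barrier is counted from the complex of the two partners.

The atoms to look at are C8 and C9 on one side and C2 and C7 on the other, the two pairs that must become bonded. The point at 2% of the stretch of the path in which the bonds change has an electronic energy at B3LYP-D3(BJ)/def2-SVP in the gas phase of 2.9 kcal/mol above the complex of the two partners, with 2.98 Å for C8-C9 (bond order 0.01), 2.42 Å for C2-C7 (0.11).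

Where does the transition state lie? The transition state lies at 17% of the stretch of the path in which the bonds change.

How high is it? The calculation gives a barrier that comes to 5.2 kcal/mol in electronic energy above the complex of the two partners at B3LYP-D3(BJ)/def2-SVP in the gas phase. Beside it stands a barrier that comes to 8.4 kcal/mol in electronic energy above the complex of the two partners at ωB97M-V/def2-TZVP//B3LYP-D3(BJ)/def2-SVP in the gas phase.

How far have the two forming bonds changed at that saddle point? At the transition state the two forming bonds stand, on average, at 20% of their change in bond order; under 40% counts as early and over 60% as late, so it is early; the per cent of the stretch measures something else, the place on the way.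

Which of the two new bonds has come further there? At the transition state, C2-C7 is further along than C8-C9.

Do C2-C7 and C8-C9 change together or one after the other? Along the path C2-C7 changes before C8-C9. In numbers, C2-C7 reaches half of its change at 23% of the stretch of the path in which the bonds change, and C8-C9 reaches half of its change at 64% of that stretch. The path runs in two stages through a single transition state, with no minimum between them.

Now the bonds to look at are once more C8-C9 and C2-C7, between the atoms C2, C7, C9 and C8 of the coming ring. The point at 99% of the stretch of the path in which the bonds change has an electronic energy at B3LYP-D3(BJ)/def2-SVP in the gas phase of 39.4 kcal/mol below the complex of the two partners, with 1.67 Å for C8-C9 (bond order 0.88), 1.48 Å for C2-C7 (1.01).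

The path goes on beyond the point at 99% of that stretch: the energy there is still 30.9 kcal/mol above the minimum at the product end of the path. The step has a reaction energy that comes to -70.3 kcal/mol in electronic energy between the minima at the two ends of the path at B3LYP-D3(BJ)/def2-SVP in the gas phase.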